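In `C1CO[B:2]([CH2:7][CH:6]=[CH2:4])O1.FC(F)[CH:3]=[O:8]>>FC(F)[C@@H:3]([CH2:4][CH:6]=[CH2:7])[O:8][B:2]1OCCO1`, C4-C3 forms, B2-O8 forms, and C7-B2 breaks. As drawn, from left to right, this step is an allylboration of an aldehyde. The boron compound `[CH2:4]=[CH:6][CH2:7][B:2]1OCCO1` has B2 in a five-membered ring with two oxygen atoms and two methylene carbons. Its third substituent is an allyl chain: C7 is the methylene carbon on boron, C6 the central carbon with one hydrogen, and C4 the terminal methylene carbon, double-bonded to C6. The aldehyde `[O:8]=[CH:3]C(F)F` has its carbonyl carbon C3 double-bonded to O8, and C3 also carries one hydrogen and a difluoromethyl group. The allyl end that bonds to the aldehyde carbon is C4, the one remote from boron. C4-C6 drops to a single bond, C6-C7 rises to a double bond, and O8-C3 drops to a single bond. In the product `[CH2:7]=[CH:6][CH2:4][C@@H:3]([O:8][B:2]1OCCO1)C(F)F`, C3 is a stereocentre bearing hydrogen, the difluoromethyl group, O8 and C4; O8 joins it to B2, and the chain ends in a vinyl group, C6-C7. The geometries come from B3LYP-D3(BJ)/def2-SVP; the barriers, electronic energies in the gas phase, count from the separated molecules. This step's numbers are for its boat transition state, which lies above the chair. This step's barrier is 3.6 kcal/mol at B3LYP-D3(BJ)/def2-SVP and 10.7 kcal/mol at B3LYP-D3(BJ)/def2-TZVP: it moves by +7.1 kcal/mol. In its class, 56 steps computed alike, the same change comes to +6.6 kcal/mol in the median and to between +5.6 kcal/mol and +8.1 kcal/mol in eight of ten: this step lies inside that span. Take the barrier at B3LYP-D3(BJ)/def2-SVP of a next step computed alike and add the median of its class; the barrier at B3LYP-D3(BJ)/def2-TZVP should lie within 1.5 kcal/mol of that: of the steps counted, eight of ten or more bear that out. Left as it stands, this step's 3.6 kcal/mol at B3LYP-D3(BJ)/def2-SVP lies 7.1 kcal/mol from its barrier at B3LYP-D3(BJ)/def2-TZVP; once the median is added the distance is 0.5 kcal/mol (the sum: 10.2 kcal/mol): within the allowance. This step is one of the 56 steps counted.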